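In `C#[C:3][CH:5]([OH:8])[NH:6][C:7](C)=[O:4]>>C#[C:3][C:7](C)([OH:4])[NH:6][CH:5]=[O:8]`, the reacting carbon C5 carries the alkyne through C3, a hydroxyl group and the amide nitrogen N6, and the reacting carbon C7 on the far side of N6 carries a methyl group and the carbonyl oxygen O4. In this step a carbon-carbon bond forms, a hydrogen-oxygen bond forms, a carbon-carbon bond breaks, a hydrogen-oxygen bond breaks, a carbon-oxygen single bond becomes a double bond and a carbon-oxygen double bond becomes a single bond; the steps of its class, steps that start from one molecule, taken from two public data sets and computed anew, all share this pattern of bonds between the same elements. In the steps of one class the same bonds change and the same ones share an atom; the members have at most 10 non-hydrogen atoms. The reactant is a small open chain of eight non-hydrogen atoms: a carbon bearing a hydroxyl group, a terminal alkyne and one hydrogen, tied through an amide nitrogen to an acetyl group. Counted along the chain, C5 and C7 are separated by N6 alone, and O8 and O4 by the three atoms C5, N6 and C7. The alkyne carbon C3 changes partners: C5-C3 breaks and C7-C3 forms, which carries the alkyne from C5 to C7. The hydrogen H8 changes partners as well: O8-H8 breaks and O4-H8 forms, a transfer from the hydroxyl oxygen on C5 to the carbonyl oxygen on C7. C5-O8 rises to a double bond, and C7-O4 drops to a single bond. The product is a formamide: C5 now bears a hydrogen, the carbonyl oxygen O8 and N6, and C7 bears the alkyne, the methyl group, the new hydroxyl group on O4 and N6. Geometries from B3LYP-D3(BJ)/def2-SVP; on them electronic energies in the gas phase, barriers from the minimum at the reactant end of the path. From M06-2X/def2-TZVP to ωB97M-V/def2-TZVP this step's barrier goes from 69.9 kcal/mol to 67.4 kcal/mol: by -2.5 kcal/mol. In its class, 178 steps computed alike, the same change comes to +0.4 kcal/mol in the median and to between -0.5 kcal/mol and +2.2 kcal/mol in eight of ten: this step lies under the lower end of that span. A small median move, +0.4 kcal/mol: what counts on a next step of this class computed alike is the allowance, 1.8 kcal/mol around the barrier at M06-2X/def2-TZVP with the median added: it held in eight of ten or more of these steps. This step's own barriers, 69.9 kcal/mol at M06-2X/def2-TZVP and 67.4 kcal/mol at ωB97M-V/def2-TZVP, differ by 2.5 kcal/mol; the sum with the median, 70.3 kcal/mol, is 2.9 kcal/mol off, outside the allowance; here the barrier at M06-2X/def2-TZVP taken as it is lies nearer than the sum. The 178 steps counted include this step.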